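Which groups sit at the reacting atoms? In `COc1ccc([C:1]2=[CH:9][O:5][C:7]2(C)C)cc1>>COc1ccc([C:1]([CH:9]=[O:5])=[C:7](C)C)cc1`, the left side has a para-methoxyphenyl group on C1, two methyl groups on C7 and one hydrogen on C9.

As drawn, from left to right, this step is a four-electron ring opening of a 2H-oxete.

What is the molecule on the left? It is a four-membered ring of three carbons and one oxygen. C9-C1 is the ring's double bond, O5 bridges C9 and C7, and C7 is the ring's saturated carbon.

What is the molecule on the right? It is an open-chain unsaturated aldehyde with the same atoms as the left side. C9 is the aldehyde carbon and O5 is its carbonyl oxygen. The four-membered ring is gone, and the aryl ring is the one ring left. The carbon-carbon double bond of this molecule is C1-C7, and it carries four carbon substituents and no hydrogen.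

Which bonds are gone and which are new? O5-C7 breaks, and it is the one bond that breaks as drawn. Every pair of atoms bonded on the right is already bonded on the left, so no new connection forms between the atoms. The new features are two double bonds: O5-C9 rises to a double bond and C1-C7 rises to a double bond. C9-C1 drops to a single bond.

The level is B3LYP-D3(BJ)/def2-SVP in the gas phase, for geometries and harmonic frequencies too; the two reaction energies told here are taken between the reactant and the product, each at its lowest located minimum, as the product side's energy less the reactant side's; the class is one in which one molecule becomes another.

This step's reaction energy is -19.6 kcal/mol in electronic energy and -20.4 kcal/mol with zero-point energy: a correction of -0.8 kcal/mol.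

The correction is a change in zero-point energy, the energy that every vibration keeps even at absolute zero: as many molecules leave as entered, and what changes is how stiff the vibrations are.

Whatever the class, over 14,077 computed steps in which one molecule becomes another, the largest with 26 non-hydrogen atoms, the corrections centre on a median of 0.0 kcal/mol, with four in five between -0.9 kcal/mol and +1.8 kcal/mol; so a step of no known class is estimated by its electronic reaction energy unchanged, with 1.8 kcal/mol as the margin.

-0.5 kcal/mol is the median correction of 319 counted steps of this one class; four in five of them lie from -0.9 kcal/mol to -0.2 kcal/mol; the step told here stands inside that range.

With the class known, take 0.5 kcal/mol off a further step's electronic reaction energy to get the one with zero-point energy, with a margin of 0.4 kcal/mol, as far as that range reaches from the median; such a margin covers the correction alone and says nothing of how accurate either reaction energy is.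

Here the rule by the count of molecules leaves -19.6 kcal/mol as it stands, and the calculation gives -20.4 kcal/mol: a gap of 0.8 kcal/mol, inside that rule's margin of 1.8 kcal/mol.

The class's rule yields -19.6 kcal/mol less 0.5 kcal/mol, that is -20.1 kcal/mol, and leaves 0.3 kcal/mol to the computed -20.4 kcal/mol: inside the class's margin of 0.4 kcal/mol; the nearer estimate is the class's.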